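`CC[C:6](C)=[C:7]=O.CCC[CH:9]=[O:5]>>CCC[C@@H:9]1[C@:6](C)(CC)[C:7](=O)[O:5]1`

`CO[C:6](C)=[C:7]=O.CCC[CH:9]=[O:5]>>CCC[C@@H:9]1[C@:6](C)(OC)[C:7](=O)[O:5]1`

Read from left to right, both reactions drawn here are of one class: each is a [2+2] cycloaddition of a ketene with a carbonyl compound to a beta-lactone.

Same in the ethyl member and the methoxy member: the aldehyde partner, butanal, with its carbonyl carbon C9 double-bonded to O5 and a propyl chain on C9. Also shared is the ketene frame: C7 is the central carbon, double-bonded to its own oxygen and to C6, and C6 carries a methyl group. Two bonds form in each reaction, C6-C9 and C7-O5. C6-C7 drops to a single bond, and C9-O5 drops to a single bond. No link is cut outright; both atom pairs stay joined in the product.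

The one change sits on C6. The ethyl member has an ethyl group there, attached through carbon; the methoxy member has a methoxy group, attached through its oxygen. The changed group therefore stands directly on a reacting atom, the carbon that takes the new bond to C9.

Each product holds a four-membered ring of three carbons and one oxygen. Going round it: C6, C7, O5, C9. C7 keeps its exocyclic carbonyl oxygen, C9 keeps its propyl chain and hydrogen, and C6 ends up bearing the methyl group and the changed group.

The numbers compared are electronic energies in the gas phase; one set of geometries, from B3LYP-D3(BJ)/def2-SVP, serves both levels; at 1.0 kcal/mol or less a gap counts as too close to call; the two barriers have the same kind of zero: the separated molecules.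

At M06-2X/def2-TZVP one finds a barrier of 26.8 kcal/mol for the ethyl member and of 17.3 kcal/mol for the methoxy member, a gap of 9.5 kcal/mol with the methoxy member as the lower.

The barriers at ωB97M-V/def2-TZVP are 26.2 kcal/mol for the ethyl member and 16.1 kcal/mol for the methoxy member: the two lie 10.1 kcal/mol apart, and the methoxy member has the lower barrier.

The change from M06-2X/def2-TZVP to ωB97M-V/def2-TZVP moves the ethyl member's barrier by -0.6 kcal/mol and the methoxy member's by -1.2 kcal/mol; with its sign, as the methoxy member's barrier less the ethyl member's, the gap reads -9.5 kcal/mol and then -10.1 kcal/mol: a move of 0.6 kcal/mol.

With 461 pairs of 357 reactions of this class counted, a single barrier moves by a median of 1.0 kcal/mol, the gap of a pair by a median of 0.2 kcal/mol, signs left aside; eight of ten gaps stay within 0.6 kcal/mol; where the gap is called at M06-2X/def2-TZVP, in 335 pairs, the order holds at ωB97M-V/def2-TZVP in 322, turns in none and is too close to call in 13; this pair is among those counted.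

When a further pair of the class is taken up, the gap at M06-2X/def2-TZVP carries over to ωB97M-V/def2-TZVP as it is, within 0.6 kcal/mol in eight cases of ten; a single barrier is another matter: its median move, 1.0 kcal/mol, is at least twice the gap's, 0.2 kcal/mol; how true either level is lies outside these numbers.

With 0.6 kcal/mol, the move of this pair's gap lies within the allowance of 0.6 kcal/mol; the pair's order holds: the methoxy member has the lower barrier at M06-2X/def2-TZVP and at ωB97M-V/def2-TZVP.

How often such an estimate holds was counted on some computed cases of the class; for further cases it may hold less often.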